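The methyl member is drawn as `C/[CH:7]=[N+:1](/C)[O-:8].O=C/[CH:4]=[CH:3]/C(F)(F)F>>C[C@@H:7]1[N:1](C)[O:8][C@H:4](C=O)[C@H:3]1C(F)(F)F`, and the vinyl member as `C=C/[CH:7]=[N+:1](/C)[O-:8].O=C/[CH:4]=[CH:3]/C(F)(F)F>>C=C[C@@H:7]1[N:1](C)[O:8][C@H:4](C=O)[C@H:3]1C(F)(F)F`. The two reactions shown share their class: either one, taken from left to right as drawn, is a 1,3-dipolar cycloaddition of a nitrone to an alkene.

What stays the same in both reactions is the alkene on the left-hand side, `O=C/[CH:4]=[CH:3]/C(F)(F)F`, with the trifluoromethyl group on C3 and the formyl group on C4. Beside it stands a nitrone in each member. In both nitrones C7 is double-bonded to N1, which carries a positive formal charge and is bonded to O8, which carries a negative one. On the right-hand side of each reaction stands one neutral molecule, built on a ring of five atoms: C7, N1, O8, C4 and C3. Two bonds are present on the right-hand side that the left-hand side lacks: C7-C3 and O8-C4. The C7-N1 double bond and the C3-C4 double bond are gone, and each of the two drops to a single bond. The one group that is changed is the group on C7: a methyl group in the methyl member, a vinyl group in the vinyl member. It sits on an atom whose bonds change, on each side: on the left-hand side C7 is the carbon end of the C7-N1 double bond, and on the right-hand side C7 is the ring carbon bonded to C3 and N1. The group's own carbons take part in none of these bond changes as drawn.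

Neither the kind of energy nor the medium changes: each number is an electronic reaction energy in the gas phase; one definition serves both members: right-hand side less left-hand side, taken between the separate, relaxed molecules of the two sides; two reaction energies within 1.0 kcal/mol of each other are too close to call; otherwise the more negative one is named as the lower; reactants and products keep the structures optimised at B3LYP-D3(BJ)/def2-SVP, at whichever level their energy is computed. At B3LYP-D3(BJ)/def2-SVP, -32.6 kcal/mol is computed as the reaction energy of the methyl member, -26.8 kcal/mol as that of the vinyl member: the methyl member is lower in reaction energy by 5.8 kcal/mol. The methyl member has a reaction energy of -36.3 kcal/mol at ωB97M-V/def2-TZVP, the vinyl member one of -33.7 kcal/mol; the two differ by 2.6 kcal/mol, with the methyl member the lower. Subtracting the methyl member's reaction energy from the vinyl member's gives the energy of a formal exchange: the vinyl member's reaction forwards, the methyl member's backwards. From B3LYP-D3(BJ)/def2-SVP to ωB97M-V/def2-TZVP, -3.7 kcal/mol is the shift of the methyl member's reaction energy and -6.9 kcal/mol that of the vinyl member's; the difference was +5.8 kcal/mol and becomes +2.6 kcal/mol: a change of 3.2 kcal/mol. From 643 reactions of this class 534 pairs were formed and counted: a reaction energy shifts by 3.7 kcal/mol in the median, a difference by 0.8 kcal/mol (sizes only); eight in ten differences change by 1.6 kcal/mol at most; of 385 pairs with a lower member at B3LYP-D3(BJ)/def2-SVP, that member is still the lower at ωB97M-V/def2-TZVP in 341, the other one in 1, and the call is too close in 43; the pairs counted for the class include this pair. For one more pair from the class, take the difference at ωB97M-V/def2-TZVP to be its value at B3LYP-D3(BJ)/def2-SVP: within 1.6 kcal/mol of that value eight times out of ten; the lower member stays the lower in 341 of 385 pairs that can be ranked; a difference changes by 0.8 kcal/mol in the median, a reaction energy on its own shifts by 3.7 kcal/mol: at least twice as much; what is measured is the change of level, not the error of either level. This pair: a change of 3.2 kcal/mol in the difference, outside the 1.6 kcal/mol that covers eight pairs in ten; and the methyl member keeps the lower reaction energy from B3LYP-D3(BJ)/def2-SVP to ωB97M-V/def2-TZVP.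

How often such an estimate holds was counted on some computed cases of the class; for further cases it may hold less often.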